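How high is the climb when this radical meets this double bond? Let us put the step on the board: `c1cc([C:4](N(C(=O)CCl)c2c(C)cccc2C)=[CH2:3])cc(Cl)c1Cl.[C:2](F)(F)F>>F[C:2]([CH2:3][C:4](N(c1c(C)cccc1C)C(CCl)=O)c1cc(c(Cl)cc1)Cl)(F)F`. The change drawn is an attack of a carbon radical on the methylene carbon of a vinyl arene.

We read the drawing together. C2 carries three fluorine atoms and is the radical carbon of the trifluoromethyl radical. C3 is the methylene carbon, with two hydrogens, and it is doubly bonded to C4. C4 bears a phenyl ring with two chlorines and also a nitrogen; that nitrogen carries a chloroacetyl group and a dimethylphenyl ring. One bond forms, C3-C2, and no bond breaks as drawn. C3-C4 drops to a single bond. In the product the radical carbon is C4, with its ring, the nitrogen and C3 around it.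

That gives us two questions. How close do C2 and C3 come at the transition state? And how far has C3-C4 stretched there from the double bond we drew?

We find a C3-C2 length of 2.49 Å at the transition state, alongside a C3-C4 distance of 1.35 Å in the transition state. Beside these we put a C3-C4 distance of 1.33 Å at the start of the path and a C3-C4 distance of 1.50 Å at the path's end. For the new bond in its finished form we have C3-C2 measuring 1.52 Å at the product end.

Now the energies: gas-phase electronic energy is meant, measured from the partners' complex. The source of both energies and geometries is OrbMol v2, which is a neural network potential. So how high is the climb? The step asks for a barrier of 1.8 kcal/mol. And the energy of the whole step? We write down a -45.6 kcal/mol reaction energy between the minima at either end. The start is one located arrangement of the partners, in one conformer, which need not be the lowest. The potential was fitted to ωB97M-V/def2-TZVPD.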